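The bonds at stake in `CC[C:3](=O)[N:6](C)/[CH:7]=[N:1]/CC(C)C>>CC[C:3](=O)[N:1](CC(C)C)/[CH:7]=[N:6]/C` are two: C3-N1 has to form and C3-N6 has to break. As drawn, from left to right, this step is a 1,3-shift of an acyl group between the two nitrogens of an amidine. C3 is the carbonyl carbon of the propanoyl group. On the left it is bonded to N6, which also bears a methyl group and is joined to C7. C7 carries one hydrogen and is doubly bonded to N1, and N1 bears the isobutyl group. On the right the propanoyl group stands on N1, which keeps its isobutyl group, and N6 keeps its methyl group. N6-C7 rises to a double bond, and C7-N1 drops to a single bond. The saddle point of this step and the minima on both sides were optimised at B3LYP-D3(BJ)/def2-SVP, and every other level named here is a single point on those structures. How high is the barrier at the level of the optimisation? What does each single-point level do to that barrier? Here the level is B3LYP-D3(BJ)/def2-SVP in the gas phase, energies are told in electronic energy and a barrier is measured from the reactant at its lowest located minimum, save where something else is named.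

The shifts come before the barriers. The single point that retains the basis set of the optimisation opens the series: with B3LYP-D3(BJ)/def2-SVP as the reference, B3LYP/def2-SVP//B3LYP-D3(BJ)/def2-SVP gives a barrier, counted from the reactant at its lowest located minimum, that is 1.3 kcal/mol higher, in electronic energy in the gas phase. A single point on a second basis set stands next: with B3LYP-D3(BJ)/def2-SVP as the reference, B3LYP/6-31G(d)//B3LYP-D3(BJ)/def2-SVP gives a barrier, counted from the reactant at its lowest located minimum, that is 1.7 kcal/mol higher, in electronic energy in the gas phase (this shift includes the effect of dropping the dispersion correction). The third single point pairs that second basis set with a different functional: with B3LYP-D3(BJ)/def2-SVP as the reference, M06-2X/6-31G(d)//B3LYP-D3(BJ)/def2-SVP gives a barrier, counted from the reactant at its lowest located minimum, that is 3.5 kcal/mol higher, in electronic energy in the gas phase.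

What remains is the size of each barrier, in the order just used. For the optimised structures themselves the calculation arrives at a 39.7 kcal/mol barrier above the reactant at its lowest located minimum, in electronic energy at B3LYP-D3(BJ)/def2-SVP in the gas phase. Next comes a 41.0 kcal/mol barrier above the reactant at its lowest located minimum, in electronic energy at B3LYP/def2-SVP//B3LYP-D3(BJ)/def2-SVP in the gas phase. The following single point yields a 41.4 kcal/mol barrier above the reactant at its lowest located minimum, in electronic energy at B3LYP/6-31G(d)//B3LYP-D3(BJ)/def2-SVP in the gas phase. The series closes with a 43.2 kcal/mol barrier above the reactant at its lowest located minimum, in electronic energy at M06-2X/6-31G(d)//B3LYP-D3(BJ)/def2-SVP in the gas phase.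

Which reaction energy stands beside each of these barriers? The two structures differ in which nitrogen bears the propanoyl group, and the step carries a 0.1 kcal/mol reaction energy between the reactant and the product, each at its lowest located minimum, in electronic energy at B3LYP-D3(BJ)/def2-SVP in the gas phase. Then comes a 1.6 kcal/mol reaction energy between the reactant and the product, each at its lowest located minimum, in electronic energy at B3LYP/def2-SVP//B3LYP-D3(BJ)/def2-SVP in the gas phase. The following single point yields a 1.4 kcal/mol reaction energy between the reactant and the product, each at its lowest located minimum, in electronic energy at B3LYP/6-31G(d)//B3LYP-D3(BJ)/def2-SVP in the gas phase. The series closes with a 0.2 kcal/mol reaction energy between the reactant and the product, each at its lowest located minimum, in electronic energy at M06-2X/6-31G(d)//B3LYP-D3(BJ)/def2-SVP in the gas phase.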